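How high is the barrier for this ring to move, and what shape does it reach on the far side? Start with the drawing: `O=[C:8](Nc1nc2ccc(C(F)(F)F)cc2s1)[C@@H:2]1[CH2:1][C@@H:3]([CH3:7])[CH2:4][CH2:5][CH2:6]1`. We ran OrbMol v2, a neural network potential. The part that moves is the saturated carbon ring, read around as C3-C4-C5-C6-C2-C1, with C1 bonded back onto C3. The step is a cyclohexane ring leaving its chair. Substituents ride on the ring at C2 and C3, with C1 as the methylene between them. C3 is bonded to C1 and C4 and carries the methyl group C7. C2 is bonded to C1 and C6 and carries C8, the carbonyl carbon of an amide. The amide nitrogen leads out to a benzothiazole, and the benzene ring of that fused system bears a trifluoromethyl group. C4, C5 and C6 are methylenes too, and they make up the stretch of ring with nothing attached. The drawing fixes the configuration at C2 and C3, yet it leaves the shape of the ring open.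

Which way do C7 and C8 point in the starting chair? C7 on C3 is equatorial and C8 on C2 is axial in the starting chair. Where does the ring go from there? From the chair the ring goes over to a twist-boat. Does the pucker at the top look like the chair or like the twist-boat? The ring's puckering amplitude reads 0.57 Å at the top, against 0.56 Å in the chair and 0.77 Å in the twist-boat.

Now for the cost of the climb, the question I started with. Numbers mean electronic energy, gas phase, with barriers from the starting form, save where noted. The path passes through a saddle point 10.2 kcal/mol above the start in electronic energy, and the thermal count gives a free energy barrier of 10.5 kcal/mol (298 K, Grimme). Only one starting conformer was followed. How does the far side sit against the start? The second minimum sits 5.3 kcal/mol above the first in electronic energy. Counted in free energy, end minus start is 5.4 kcal/mol. The twist-boat then faces a return barrier of 4.9 kcal/mol in electronic energy. The potential stands in for ωB97M-V/def2-TZVPD. These notes follow the single path from the chair through the top to the twist-boat. Other ways out of this chair, and the other chair, were not computed.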